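A: In `COC(OC)[C@H:2]([CH:8]=[CH2:7])[O:4][C:3](C(Cl)(Cl)Cl)=[NH:5]>>COC(OC)/[CH:2]=[CH:8]/[CH2:7][NH:5][C:3](C(Cl)(Cl)Cl)=[O:4]`, C2 carries the dimethoxymethyl group and is bonded through O4 to C3, which bears the trichloromethyl group and a double bond to N5. C2 also bears C8, the inner carbon of a vinyl group that ends in the methylene carbon C7.

B: Which bonds have to change?

A: N5-C7 forms and O4-C2 breaks. C3-O4 rises to a double bond and N5-C3 drops to a single bond. C2-C8 rises to a double bond and C8-C7 drops to a single bond.

B: What kind of step is that?

A: The step drawn here, read from left to right, is a [3,3]-sigmatropic rearrangement of an allylic imidate to an amide (the Overman type).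

B: What would the structures alone lead one to expect?

A: The forecaster judged that the barrier should be that of a concerted shift onto an unactivated alkene. It reasoned that the dimethoxymethyl group would neither greatly raise nor lower that barrier. The forecaster argued that the amide carbon-oxygen double bond should be much stronger than the imidate carbon-nitrogen double bond, so the step should run downhill.

B: How high is the climb?

A: Unless something else is named, an energy here is an electronic energy at ωB97M-V/def2-TZVP on geometries from B3LYP-D3(BJ)/def2-SVP in the gas phase, and a barrier is counted from the reactant at its lowest located minimum. The calculation arrives at a barrier of 35.5 kcal/mol in electronic energy above the reactant at its lowest located minimum at ωB97M-V/def2-TZVP//B3LYP-D3(BJ)/def2-SVP in the gas phase. The blind forecast of 28.0 kcal/mol for the barrier in electronic energy above the reactant at its lowest located minimum at ωB97M-V/def2-TZVP//B3LYP-D3(BJ)/def2-SVP in the gas phase was 7.5 kcal/mol too low.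

B: What shape does the saddle point take?

A: The reacting atoms form a ring of six atoms, and that ring is a chair.

B: Can the count start anywhere else?

A: The path has its own end to count from, and that gives a barrier of 33.0 kcal/mol in electronic energy above the minimum at the reactant end of the path at ωB97M-V/def2-TZVP//B3LYP-D3(BJ)/def2-SVP in the gas phase.

B: And with the same geometries under other functionals and basis sets?

A: The barrier in electronic energy above the reactant at its lowest located minimum in the gas phase, always with the saddle point and the minima on both sides as optimised at B3LYP-D3(BJ)/def2-SVP, comes to 31.1 kcal/mol at B3LYP-D3(BJ)/def2-SVP, 29.7 kcal/mol at B3LYP/6-31G(d), 28.3 kcal/mol at B3LYP-D3(BJ)/def2-TZVP, 34.5 kcal/mol at ωB97X-D/6-311+G(d,p) and 35.5 kcal/mol at ωB97M-V/def2-TZVP.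

B: Set each against the level of the geometry.

A: Set against B3LYP-D3(BJ)/def2-SVP, B3LYP/6-31G(d)//B3LYP-D3(BJ)/def2-SVP lowers the barrier, counted from the reactant at its lowest located minimum, by 1.4 kcal/mol, both in electronic energy in the gas phase. Next, set against B3LYP-D3(BJ)/def2-SVP, B3LYP-D3(BJ)/def2-TZVP//B3LYP-D3(BJ)/def2-SVP lowers the barrier, counted from the reactant at its lowest located minimum, by 2.8 kcal/mol, both in electronic energy in the gas phase. Then, set against B3LYP-D3(BJ)/def2-SVP, ωB97X-D/6-311+G(d,p)//B3LYP-D3(BJ)/def2-SVP raises the barrier, counted from the reactant at its lowest located minimum, by 3.4 kcal/mol, both in electronic energy in the gas phase.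

B: What happens once a continuum surrounds the molecule?

A: Going from the gas phase to a conductor-like polarizable continuum model of acetonitrile at B3LYP-D3(BJ)/def2-SVP, in electronic energy, lowers the barrier, counted from the reactant at its lowest located minimum, by 2.3 kcal/mol, and going from the gas phase to the SMD (solvation model based on density) continuum model of acetonitrile at B3LYP-D3(BJ)/def2-SVP, in electronic energy, lowers the barrier, counted from the reactant at its lowest located minimum, by 2.7 kcal/mol. For the other solvent, going from the gas phase to a conductor-like polarizable continuum model of toluene at B3LYP-D3(BJ)/def2-SVP, in electronic energy, lowers the barrier, counted from the reactant at its lowest located minimum, by 1.3 kcal/mol, and going from the gas phase to the SMD (solvation model based on density) continuum model of toluene at B3LYP-D3(BJ)/def2-SVP, in electronic energy, lowers the barrier, counted from the reactant at its lowest located minimum, by 1.6 kcal/mol.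

B: Where does the step lead?

A: The path closes with a reaction energy of -19.3 kcal/mol in electronic energy between the minima at the two ends of the path at ωB97M-V/def2-TZVP//B3LYP-D3(BJ)/def2-SVP in the gas phase. The step also has a reaction energy of -16.9 kcal/mol in electronic energy between the separate, relaxed molecules of the two sides at ωB97M-V/def2-TZVP//B3LYP-D3(BJ)/def2-SVP in the gas phase. The calculation adds a reaction energy of -22.1 kcal/mol in electronic energy between the minima at the two ends of the path at B3LYP-D3(BJ)/def2-SVP in the gas phase. The blind forecast of -17.0 kcal/mol for the reaction energy in electronic energy between the separate, relaxed molecules of the two sides at ωB97M-V/def2-TZVP//B3LYP-D3(BJ)/def2-SVP in the gas phase was 0.1 kcal/mol too low, which counts as a hit.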